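`CS[C:1](=[S:6])[O:8][C:9]1(C#N)CC[CH2:7]1`

C9 carries the oxygen O8 and a cyano group, and it belongs to a four-membered ring. Its ring neighbour C7 bears H7. O8 is bonded to C1, the carbon of a thiocarbonyl group whose sulfur is S6, and C1 also bears a methylthio group. The reaction as drawn is `CS[C:1](=[S:6])[O:8][C:9]1(C#N)CC[CH2:7]1>>CS[C:1]([SH:6])=[O:8].N#C[C:9]1=[CH:7]CC1`. The step drawn here, read from left to right, is a Chugaev elimination. The H7-S6 bond forms, while H7-C7 and C9-O8 break. C7-C9 rises to a double bond, O8-C1 rises to a double bond, and C1-S6 drops to a single bond. At the transition state the reacting atoms form a ring of six atoms.

From the structures one would expect the tertiary C9 to take on partial positive character as C9-O8 stretches. The new double bond at C9 should be conjugated with the cyano group, and both features should lower the barrier. Against this, the forecaster reasoned that building a cyclobutene from the saturated ring should cost energy. It also reasoned that the ring would restrict how freely H7 and S6 line up. The forecaster expected the carbon-oxygen double bond at C1 to be stronger than the carbon-sulfur double bond it replaces, and that gain should partly offset the lost C9-O8 bond. For the reaction energy, the forecaster judged the exchange of bonds to be roughly balanced. It reasoned that the added burden on the ring and the weaker sulfur-hydrogen bond would leave the step uphill.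

Unless something else is named, an energy here is an electronic energy at ωB97M-V/def2-TZVP on geometries from B3LYP-D3(BJ)/def2-SVP in the gas phase and a barrier is counted from the reactant at its lowest located minimum. The calculation finds a 42.8 kcal/mol barrier at ωB97M-V/def2-TZVP//B3LYP-D3(BJ)/def2-SVP in the gas phase, in electronic energy, above the reactant at its lowest located minimum. The blind forecast of 34.0 kcal/mol for the barrier in electronic energy above the reactant at its lowest located minimum at ωB97M-V/def2-TZVP//B3LYP-D3(BJ)/def2-SVP in the gas phase lies 8.8 kcal/mol under the calculated value. Level after level on the same structures (the saddle point and the minima on both sides, from B3LYP-D3(BJ)/def2-SVP), the barrier in electronic energy above the reactant at its lowest located minimum in the gas phase reads 32.9 kcal/mol at B3LYP-D3(BJ)/def2-SVP, 44.7 kcal/mol at M06-2X/6-31G(d), 35.8 kcal/mol at PBE0-D3(BJ)/def2-TZVP and 42.8 kcal/mol at ωB97M-V/def2-TZVP. With B3LYP-D3(BJ)/def2-SVP as the reference, M06-2X/6-31G(d)//B3LYP-D3(BJ)/def2-SVP gives a barrier, counted from the reactant at its lowest located minimum, that is 11.8 kcal/mol higher, in electronic energy in the gas phase. In the same comparison, with B3LYP-D3(BJ)/def2-SVP as the reference, PBE0-D3(BJ)/def2-TZVP//B3LYP-D3(BJ)/def2-SVP gives a barrier, counted from the reactant at its lowest located minimum, that is 2.9 kcal/mol higher, in electronic energy in the gas phase.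

Continuum treatment of a solvent comes last. Going from the gas phase to a conductor-like polarizable continuum model of acetonitrile at B3LYP-D3(BJ)/def2-SVP, in electronic energy, moves the barrier, counted from the reactant at its lowest located minimum, by 0.4 kcal/mol: the two values count as about the same. With the other model of that solvent, going from the gas phase to the SMD (solvation model based on density) continuum model of acetonitrile at B3LYP-D3(BJ)/def2-SVP, in electronic energy, moves the barrier, counted from the reactant at its lowest located minimum, by 0.2 kcal/mol: the two values count as about the same. Turning to the second solvent, going from the gas phase to a conductor-like polarizable continuum model of toluene at B3LYP-D3(BJ)/def2-SVP, in electronic energy, moves the barrier, counted from the reactant at its lowest located minimum, by 0.2 kcal/mol: the two values count as about the same. Its other model completes the series: going from the gas phase to the SMD (solvation model based on density) continuum model of toluene at B3LYP-D3(BJ)/def2-SVP, in electronic energy, moves the barrier, counted from the reactant at its lowest located minimum, by 0.1 kcal/mol: the two values count as about the same.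

The same path shows a reaction energy of 0.0 kcal/mol at B3LYP-D3(BJ)/def2-SVP in the gas phase, in electronic energy, between the minima at the two ends of the path. The step ends with a reaction energy of 2.2 kcal/mol at ωB97M-V/def2-TZVP//B3LYP-D3(BJ)/def2-SVP in the gas phase, in electronic energy, between the minima at the two ends of the path. The separated products give a reaction energy of 11.5 kcal/mol at ωB97M-V/def2-TZVP//B3LYP-D3(BJ)/def2-SVP in the gas phase, in electronic energy, between the separate, relaxed molecules of the two sides. The blind forecast of 7.0 kcal/mol for the reaction energy in electronic energy between the separate, relaxed molecules of the two sides at ωB97M-V/def2-TZVP//B3LYP-D3(BJ)/def2-SVP in the gas phase lies 4.5 kcal/mol under the calculated value.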